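Question: in the step `CO[B:9](OC)[CH2:6]/[CH:7]=[CH:1]/c1ccncc1>>CO[B:9](OC)[C@H:1](c1ccncc1)[CH:7]=[CH2:6]`, which bonds are made and broken, what barrier does the calculation give for it, and what is to be allowed for on a next step of its class?

B9-C1 has to be made and B9-C6 has to be broken.

As drawn, from left to right, this step is a 1,3-borotropic shift of an allylboron compound.

The reactant, `CO[B:9]([CH2:6]/[CH:7]=[CH:1]/c1ccncc1)OC`, holds one boron atom, B9, with three neighbours: two methoxy oxygens and the methylene carbon C6. C6 is joined by a single bond to C7, and C7 is joined by a double bond to C1. C7 and C1 carry one hydrogen each, and C6 carries two. The double bond is drawn trans, with C6 on one side and, on the other, the pyridine ring on C1. That ring has five carbons and one nitrogen, and it is joined to the chain through the carbon opposite the nitrogen. Boron thus stands at one end of the three-carbon chain and the ring at the other end.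

In the step, B9 gives up C6 and takes C1 as its new neighbour. The carbon skeleton keeps its connections, and the change between its atoms is one of bond order: C6-C7 rises to a double bond and C7-C1 drops to a single bond. The two methoxy groups stay on B9 and the pyridine ring stays on C1.

The product, `[CH2:6]=[CH:7][C@H:1]([B:9](OC)OC)c1ccncc1`, has a new terminal double bond, with C6 now a methylene end. C1 now bears B9, the pyridine ring, C7 and one hydrogen, and it is drawn as a stereocentre of one configuration.

Barriers from the reactant at its lowest located minimum, in electronic energy, in the gas phase, on geometries optimised at B3LYP-D3(BJ)/def2-SVP.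

At B3LYP-D3(BJ)/def2-SVP this step's barrier is 43.2 kcal/mol, at ωB97M-V/def2-TZVP 42.0 kcal/mol: a move by -1.2 kcal/mol.

Among the 47 steps of its class computed alike the median move is -1.5 kcal/mol; between -2.9 kcal/mol and -0.9 kcal/mol lie eight of ten: this step lies inside that span.

In eight of ten or more of these steps the class's median, added to the barrier at B3LYP-D3(BJ)/def2-SVP, gave the barrier at ωB97M-V/def2-TZVP to within 1.4 kcal/mol: on a next step of the class computed alike allow for that much.

For this step too the sum came within the allowance: 41.7 kcal/mol, 0.3 kcal/mol from its barrier at ωB97M-V/def2-TZVP.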